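The forecaster could see the two ends of the step and nothing between them. On one side stood `CCNCC(=O)NO`, on the other `ONC1(O)CN1` and `C=C`. The list of changing bonds was given as well. No length, no energy and no charge from any calculation was at hand.

What do the drawn structures demand? The labelled reaction is `ON[C:1](C[NH:4][CH2:5][CH3:9])=[O:8]>>ON[C:1]1([OH:8])C[NH:4]1.[CH2:9]=[CH2:5]`. H9 sits on the methyl carbon C9 of the ethyl group, and C5 ties that group to the amine nitrogen N4. C9-H9 breaks and O8-H9 forms, so the hydrogen passes from carbon to the carbonyl oxygen. C5-N4 breaks, and C5 and C9 depart as a two-carbon alkene. N4-C1 forms, which closes a three-membered ring of C1, N4 and the methylene carbon between them. The reacting atoms H9, C9, C5, N4, C1 and O8 make up a ring of six.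

How high would the climb be? The forecaster reasoned that a bond from carbon to hydrogen and a bond from carbon to nitrogen would have to be given up in one motion. It thought that the new bond offered in return would be a poor one, since it lies inside a three-membered ring. The forecaster argued that the hydroxamic acid group would lose the stabilisation of its amide unit as C1 becomes tetrahedral. A barrier above those of ordinary pericyclic steps was therefore expected.

Where on the way would the saddle point lie? The forecaster judged that the step should cost energy overall, and it concluded that the transition state should look like the products. The hydrogen was expected to be roughly midway between its two partners, and the forecaster thought it would be shifted toward the oxygen.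

Now to the calculation, beginning with the geometry. The saddle point shows lengths of 1.54 Å for N4-C1 and 1.12 Å for O8-H9 and 1.56 Å for C9-H9 and 1.81 Å for C5-N4 at the transition state. For the two bonds that break, the starting values are a C9-H9 distance of 1.10 Å at the reactant end of the path and a C5-N4 distance of 1.46 Å. For the two that form, the end values are an N4-C1 distance of 1.45 Å at the product end of the path and an O8-H9 distance of 0.97 Å.

How far has each bond gone? One convention is needed here: the bond orders are of Wiberg's kind, in the IAO basis and the charges are IAO charges, at B3LYP-D3(BJ)/def2-SVP. The calculation finds that N4-C1 stands at 82% of its change in bond order at the transition state, while C5-N4 stands at 45% of its change in bond order. For the hydrogen transfer, O8-H9 stands at 66% of its change in bond order and C9-H9 stands at 68% of its change in bond order. Over the whole set, on average the four forming and breaking bonds stand at 65% of their change in bond order.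

Does everything happen in a single pass? According to the calculation, the path runs in one stage, and along the path C9-H9 and O8-H9 change together. About the two bonds at nitrogen, along the path N4-C1 changes before C5-N4.

What does the hydrogen carry while it travels? The calculation gives a charge of 0.13 e on H9 at the reactant end of the path and a charge of 0.29 e on H9 at the transition state. The carbon it leaves bears a charge of -0.57 e on C9, and the oxygen that receives it bears a charge of -0.54 e on O8.

Now the energies, and their convention: barriers are counted from the minimum at the reactant end of the path; unless something else is named they are given in electronic energy, in the gas phase, at ωB97M-V/def2-TZVP//B3LYP-D3(BJ)/def2-SVP. The calculation gives an 84.6 kcal/mol barrier in electronic energy above the minimum at the reactant end of the path at ωB97M-V/def2-TZVP//B3LYP-D3(BJ)/def2-SVP in the gas phase. Across the whole step it gives a reaction energy of 47.4 kcal/mol in electronic energy between the minima at the two ends of the path at ωB97M-V/def2-TZVP//B3LYP-D3(BJ)/def2-SVP in the gas phase.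

The guesses can now be taken one at a time. On the height of the climb, the blind forecast of 68.0 kcal/mol for the barrier in electronic energy above the minimum at the reactant end of the path at ωB97M-V/def2-TZVP//B3LYP-D3(BJ)/def2-SVP in the gas phase came out 16.6 kcal/mol too low.

On the place of the saddle point, the blind forecast that the transition state would be late holds: the transition state is late.

On the bond from hydrogen to oxygen, the blind forecast of 1.27 Å for O8-H9 at the transition state came out 0.15 Å too long, which counts as a hit.

On the bond from hydrogen to carbon, the forecast of 1.40 Å for C9-H9 came out 0.16 Å too short.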